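`Cl[C:4]([CH:9]=[C:5]=[O:6])=[O:10].[CH2:1]=[O:3]`

We have two bonds to make on this board, O10-C1 and C5-O3, in `Cl[C:4]([CH:9]=[C:5]=[O:6])=[O:10].[CH2:1]=[O:3]>>Cl[C:4]1=[CH:9][C:5](=[O:6])[O:3][CH2:1][O:10]1`. The step drawn here, read from left to right, is a [4+2] cycloaddition of an alpha-oxoketene with a carbonyl compound to a 1,3-dioxin-4-one.

Let us read the partners atom by atom. The alpha-oxoketene `Cl[C:4]([CH:9]=[C:5]=[O:6])=[O:10]` carries the chlorine on C4, and C4 is double-bonded to O10 and single-bonded to C9. C9 bears one hydrogen and is double-bonded to C5, and C5 is double-bonded in turn to O6. The carbonyl compound `[CH2:1]=[O:3]` has C1 and O3 as its two heavy atoms, joined by a double bond, with two hydrogens on C1.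

In the drawing on the right, O10 is joined to C1 and O3 is joined to C5, so a ring closes through both new bonds. Nothing has to be broken outright, yet the drawing asks us to move double bonds around: C1-O3 drops to a single bond, O10-C4 drops to a single bond, C9-C5 drops to a single bond, and C4-C9 rises to a double bond. The chlorine stays on C4, and O6 stays on C5 as a carbonyl oxygen. The product `O=C1C=C(Cl)OCO1` is drawn as a six-membered ring, with two ring oxygens on one methylene carbon.

All of that we can read from the drawing. The energy along the path is still open, so we walk it from the reactant end. The level is B3LYP-D3(BJ)/def2-SVP in the gas phase and the energies are given in electronic energy, unless something else is named; a barrier is counted from the complex of the two partners. By bond order is meant the Wiberg bond order in the IAO basis, by charge the IAO charge.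

We put our finger on O10-C1 and C5-O3. At 27% of the stretch of the path in which the bonds change the electronic energy at B3LYP-D3(BJ)/def2-SVP in the gas phase is 5.3 kcal/mol above the complex of the two partners, with O10-C1 at 2.32 Å (bond order 0.09), C5-O3 at 2.16 Å (0.16).

Where does the transition state lie? The transition state lies at 45% of the stretch of the path in which the bonds change.

How high does it stand? The climb comes out as a barrier in electronic energy above the complex of the two partners at B3LYP-D3(BJ)/def2-SVP in the gas phase that comes to 6.0 kcal/mol, and beside it stands a barrier in electronic energy above the complex of the two partners at ωB97M-V/def2-TZVP//B3LYP-D3(BJ)/def2-SVP in the gas phase that comes to 9.3 kcal/mol.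

How far have the two forming bonds moved at that point? The two forming bonds have made 25% of their change in bond order at the transition state, on average: by that measure (under 40% early, over 60% late) it is early; where it lies on the way, in per cent of the stretch, is another measure. The path runs in one stage.

Beyond the transition state we read O10-C1 and C5-O3 once more. At 99% of the stretch of the path in which the bonds change the electronic energy at B3LYP-D3(BJ)/def2-SVP in the gas phase is 15.3 kcal/mol below the complex of the two partners, with O10-C1 at 1.49 Å (bond order 0.85), C5-O3 at 1.41 Å (0.92).

The point at 99% of that stretch is not the path's end: its energy stands 3.7 kcal/mol above the minimum at the product end of the path. For the whole step the calculation gives a reaction energy in electronic energy between the minima at the two ends of the path at B3LYP-D3(BJ)/def2-SVP in the gas phase that comes to -19.0 kcal/mol.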